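In `Br[c:8]1[n:3][n:9][cH:6][n:5][n:4]1.C[C:10]#[CH:11]>>C[C:10]1=[CH:11][C@:8]2(Br)[N:3]=[N:9][C@H:6]1[N:5]=[N:4]2`, bromine sits on C8 and hydrogen on C6, the two ring carbons of the azine, while a methyl group sits on C10 and hydrogen on C11, the two carbons of the alkyne. As drawn, from left to right, this step is a Diels-Alder reaction of an azine with an alkyne.

What are the two molecules on the left? The azine `Br[c:8]1[n:3][n:9][cH:6][n:5][n:4]1` is a six-membered ring of two carbons and four nitrogens. A pair of nitrogens links C8 to C6 on each side of the ring: N3 and N9 on one side, N4 and N5 on the other. The alkyne `[CH:11]#[C:10]C` is propyne, with its triple bond between C10 and C11.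

What stands on the right? The product `C[C:10]1=[CH:11][C@:8]2(Br)[N:3]=[N:9][C@H:6]1[N:5]=[N:4]2` is one bicyclic molecule. C8 and C6 are its bridgeheads, linked by three bridges of two atoms each: C11 and C10, N3 and N9, N4 and N5.

Which bonds are new? Two bonds form, C8-C11 and C6-C10. The bromine-bearing C8 is joined to the hydrogen-bearing C11, and the methyl-bearing C10 to the hydrogen-bearing C6. No bond is gone on the product side.

What becomes of the bonds between the reacting atoms and their neighbours? C11-C10 is a triple bond on the left and a double bond on the right. N3-N9 and N4-N5 rise to double bonds, while C8-N3, C8-N4, N9-C6 and N5-C6 drop to single bonds.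

The geometries come from B3LYP-D3(BJ)/def2-SVP and stay the same at both levels; by reaction energy is meant the difference between the separate, relaxed molecules of the two sides; the comparison is of electronic energies in the gas phase. From M06-2X/def2-TZVP to ωB97M-V/def2-TZVP this step's reaction energy goes from -36.8 kcal/mol to -40.0 kcal/mol; that is a shift of -3.2 kcal/mol. For this class (182 counted steps), the shift has its median at -3.1 kcal/mol; -4.0 kcal/mol to -2.2 kcal/mol holds eight of ten; among those counted, this step lies inside that span. Given a further step of the class, the class's rule gives that step's reaction energy at ωB97M-V/def2-TZVP as the one at M06-2X/def2-TZVP less 3.1 kcal/mol, usually to within 0.9 kcal/mol, that span's farthest reach from its median; the margin is on the shift between the two levels alone, not on how accurate either level is. Applied to this step, the rule turns -36.8 kcal/mol into -39.9 kcal/mol (less 3.1 kcal/mol), where ωB97M-V/def2-TZVP gives -40.0 kcal/mol, a gap of 0.1 kcal/mol, inside the margin; the rule aside, 3.2 kcal/mol separates the value at M06-2X/def2-TZVP from the value at ωB97M-V/def2-TZVP.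

How often such an estimate holds was counted on some computed cases of the class; for further cases it may hold less often.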